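What the forecaster had was a drawing: the two starting molecules, the product, the bonds that change, the level and the medium. It had no number from the calculation, and so no energy, no distance and no charge to lean on. The reaction as drawn is `[Cl:7][C:4][Cl:1].CC[C:2]#[C:5]C(F)F>>CC[C:2]1=[C:5](C(F)F)[C@:4]1([Cl:7])[Cl:1]`.

As drawn, from left to right, this step is an addition of a singlet carbene to an alkyne (a cyclopropene forms).

In the same terms, partner A is `[Cl:7][C:4][Cl:1]`, which bears Cl1, C4 and Cl7, and partner B is `CC[C:2]#[C:5]C(F)F`, which bears C2 and C5. Reading the drawing as any synthetic chemist would, C2 carries the ethyl group, C5 carries the difluoromethyl group, and C4 brings Cl1 and Cl7 with it. The new bonds C4-C2 and C4-C5 both form in this step. C2-C5 drops to a double bond. The product holds a three-membered ring with a double bond in it.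

From there the forecaster went on by reasoning alone. It reasoned that the empty orbital on C4 would reach for the alkyne carbon better able to bear positive charge, a mistaken premise, since an electrophile normally bonds to the other end and leaves the charge on the carbon that bears it better. The forecaster judged that carbon to be C2, with the ethyl group pushing electrons toward it. It thought the difluoromethyl group on C5 would pull electrons away. The forecaster expected C4-C2 to be the shorter of the two new bonds at the transition state, with C4-C5 trailing moderately. On the energy, the forecaster argued that a triple bond should take up the carbene less readily than a double bond. It reasoned that the difluoromethyl group should deactivate the triple bond further. The forecaster expected a clear barrier above the complex of the two partners. It also expected an early transition state, with both new bonds still long compared with their final lengths in the ring. Each of the two bonds would get its own guessed length.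

Now to the structure itself, starting with the bond to the carbon that carries the ethyl group. The optimised geometry has C4-C2 at 2.19 Å at the transition state. The forecast of 2.20 Å for C4-C2 is 0.01 Å longer than the calculated value and counts as a hit. Across the triple bond stands C4-C5 at 2.59 Å. The forecast of 2.60 Å for C4-C5 is 0.01 Å longer than the calculated value and counts as a hit. In the product ring the same two bonds come to C4-C2 at 1.46 Å at the product end of the path and C4-C5 at 1.45 Å.

Distances are one measure, and bonding is another. The bond orders are of Wiberg's kind, in the IAO basis and the charges are IAO charges, at B3LYP-D3(BJ)/def2-SVP. The two new bonds show C4-C2 with a bond order of 0.26 at the transition state and C4-C5 with a bond order of 0.23. The old triple bond appears as C2-C5 with a bond order of 2.50. The two bonds to chlorine show Cl7-C4 with a bond order of 1.20 and C4-Cl1 with a bond order of 1.20. Turning to progress, C4-C2 has made 23% of its change in bond order, and C4-C5 has made 20% of its change in bond order. The two forming bonds have made 21% of their change in bond order on average. At the transition state, C4-C2 and C4-C5 are about equally far along. Along the path the bonds change in one stage. As to the position of this structure on the path, the blind forecast that the transition state would be early holds: the saddle point is early.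

Next come the frontier orbitals of the two molecules. Partner A has the HOMO of partner A at -7.1 eV at B3LYP-D3(BJ)/def2-SVP and the LUMO of partner A at -3.4 eV at B3LYP-D3(BJ)/def2-SVP. Partner B has the HOMO of partner B at -7.8 eV at B3LYP-D3(BJ)/def2-SVP and the LUMO of partner B at 0.2 eV at B3LYP-D3(BJ)/def2-SVP. The gap from the HOMO of partner B to the LUMO of partner A at B3LYP-D3(BJ)/def2-SVP, 4.4 eV, is smaller than the gap from the HOMO of partner A to the LUMO of partner B at B3LYP-D3(BJ)/def2-SVP, 7.3 eV. The electron count at the top of the path goes with that: partner A has taken up 0.14 e of charge at the transition state, and partner B has given up 0.14 e of charge at the transition state.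

Last comes the height of the climb. The level is ωB97M-V/def2-TZVP//B3LYP-D3(BJ)/def2-SVP in the gas phase and the energies are given in electronic energy, unless something else is named; a barrier is counted from the complex of the two partners. The whole step comes with a -63.7 kcal/mol reaction energy in electronic energy between the minima at the two ends of the path at ωB97M-V/def2-TZVP//B3LYP-D3(BJ)/def2-SVP in the gas phase. A change of medium can be tried as well: going from the gas phase to the SMD (solvation model based on density) continuum model of acetonitrile at B3LYP-D3(BJ)/def2-SVP, in electronic energy, moves the barrier, counted from the complex of the two partners, by 0.4 kcal/mol, which counts as about the same. Keeping the structures of the saddle point and of the minima on both sides as B3LYP-D3(BJ)/def2-SVP gave them, the barrier in electronic energy above the complex of the two partners in the gas phase is 2.0 kcal/mol at B3LYP-D3(BJ)/def2-SVP, 2.6 kcal/mol at B3LYP-D3(BJ)/def2-TZVP, 1.4 kcal/mol at PBE0-D3(BJ)/def2-TZVP, 4.5 kcal/mol at ωB97X-D/6-311+G(d,p) and 4.7 kcal/mol at ωB97M-V/def2-TZVP. The blind forecast of 6.0 kcal/mol for the barrier in electronic energy above the complex of the two partners at ωB97M-V/def2-TZVP//B3LYP-D3(BJ)/def2-SVP in the gas phase lies 1.3 kcal/mol over the calculated value and counts as a hit.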